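Start with the groups as drawn in `[H]/N=[C:8]1/CO[CH2:6][O:4]1>>[H]/N=[CH:8]/CO[CH:6]=[O:4]`: C8 carries the imine group, and C6 carries H6 and one further hydrogen. The steps classed with this one are steps that start from one molecule, taken from two public data sets and computed anew; they share one pattern of bonds with it: a carbon-hydrogen bond forms, a carbon-hydrogen bond breaks, a carbon-oxygen bond breaks and a carbon-oxygen single bond becomes a double bond. Of a structure only the changing bonds, and which of them have an atom in common, decide on membership; 9 non-hydrogen atoms is the largest member's size. The reactant is a neutral five-membered ring: O4 links C6 to C8, and on the other side a methylene group on C8 and an unlabelled oxygen link back to C6. C8 has no hydrogen in the reactant; its three neighbours are the imine nitrogen, by a double bond, O4 and the methylene group. The imine nitrogen bears a hydrogen of its own. C6 has four single bonds: to H6, the further hydrogen, O4 and the unlabelled oxygen. Between C6 and C8, H6 changes partner: C6-H6 breaks and C8-H6 forms. C8-O4 breaks too, and that cut opens the ring. C6-O4 rises to a double bond. At the saddle point the reacting atoms C8, H6, C6 and O4 form a ring of four atoms. The product is an open chain with an ester group: C6 is now a formyl carbon bearing one hydrogen and the double-bonded O4, and C8 is an imine carbon bearing the former H6. Both barriers count from the minimum at the reactant end of the path, at B3LYP-D3(BJ)/def2-SVP in the gas phase, with geometries and harmonic frequencies of that level; in this class one molecule passes through the saddle point. To the electronic barrier is added the change in zero-point energy, the energy that a molecule's vibrations keep even at absolute zero. For this step the calculation gives 80.8 kcal/mol in electronic energy and 74.9 kcal/mol with zero-point energy: its correction is -5.9 kcal/mol. Among 63 steps of this class the correction runs from -5.5 kcal/mol to -3.4 kcal/mol in four cases of five, with -4.3 kcal/mol as its median; the step told here lies under that range. With 4.3 kcal/mol taken off, the electronic barrier met the barrier with zero-point energy within 1.2 kcal/mol in at least four of five counted steps; the same serves for a further step of the class. Here: 80.8 kcal/mol less 4.3 kcal/mol leaves 76.5 kcal/mol, against 74.9 kcal/mol computed: 1.6 kcal/mol apart, outside the margin.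

How often such an estimate holds was counted on some computed cases of the class; for further cases it may hold less often.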